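Let us start with what is drawn. The diene `[CH2:1]=[CH:4][C:7](=[CH2:3])F` carries a fluorine on C7, an inner carbon, and its ends C1 and C3 are plain methylene groups. The alkene `[CH2:6]=[C:2](C)[N+](=O)[O-]` has a methyl group and a nitro group on C2, while C6 is a methylene end. The bonds C1-C6 and C3-C2 form, and a six-membered ring closes. C1-C4, C7-C3 and C6-C2 each drop to a single bond, and C4-C7 rises to a double bond. In the product `C[C@:2]1([N+](=O)[O-])[CH2:6][CH2:1][CH:4]=[C:7](F)[CH2:3]1` C2 has four carbon or nitrogen neighbours and no hydrogen. The transition state is a ring of six reacting atoms, in the exo arrangement.

What would we say without a calculation? The forecaster reasoned that the nitro group should make the alkene a good partner for the diene. It thought the fluorine would leave the diene roughly neutral in reactivity. The forecaster argued that the methyl group on C2 and the quaternary centre forming there would slow the addition. For the reaction energy it reasoned that two sigma bonds replacing two pi bonds should release a lot of energy, and it expected the quaternary centre to take something away from that.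

Now we need a convention: the level is ωB97M-V/def2-TZVP//B3LYP-D3(BJ)/def2-SVP in the gas phase and the energies are given in electronic energy, unless something else is named; a barrier is counted from the separated molecules. For the climb to the saddle point we get a 19.0 kcal/mol barrier in electronic energy above the separated molecules at ωB97M-V/def2-TZVP//B3LYP-D3(BJ)/def2-SVP in the gas phase. On the height, the blind forecast of 22.0 kcal/mol for the barrier in electronic energy above the separated molecules at ωB97M-V/def2-TZVP//B3LYP-D3(BJ)/def2-SVP in the gas phase was 3.0 kcal/mol too high. Across the whole step we find a reaction energy in electronic energy between the separate, relaxed molecules of the two sides at ωB97M-V/def2-TZVP//B3LYP-D3(BJ)/def2-SVP in the gas phase that comes to -49.4 kcal/mol. The blind forecast of -36.0 kcal/mol for the reaction energy in electronic energy between the separate, relaxed molecules of the two sides at ωB97M-V/def2-TZVP//B3LYP-D3(BJ)/def2-SVP in the gas phase was 13.4 kcal/mol too high.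

Where do we count from? The two partners form a complex on the way in, and from there the same saddle point means a 22.1 kcal/mol barrier in electronic energy above the complex of the two partners at ωB97M-V/def2-TZVP//B3LYP-D3(BJ)/def2-SVP in the gas phase.

Then we keep the geometries and change the level: on the geometries optimised at B3LYP-D3(BJ)/def2-SVP, the saddle point's and those of the minima on both sides, the barrier in electronic energy above the separated molecules in the gas phase comes to 11.7 kcal/mol at B3LYP-D3(BJ)/def2-SVP, 13.9 kcal/mol at M06-2X/6-31G(d), 17.6 kcal/mol at M06-2X/def2-TZVP and 19.0 kcal/mol at ωB97M-V/def2-TZVP. Against the geometry's own level, going from B3LYP-D3(BJ)/def2-SVP to M06-2X/6-31G(d)//B3LYP-D3(BJ)/def2-SVP, in electronic energy in the gas phase, raises the barrier, counted from the separated molecules, by 2.2 kcal/mol. With the other basis, going from B3LYP-D3(BJ)/def2-SVP to M06-2X/def2-TZVP//B3LYP-D3(BJ)/def2-SVP, in electronic energy in the gas phase, raises the barrier, counted from the separated molecules, by 5.9 kcal/mol.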